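Which bonds does the step `C[S@:4](=[O:7])[C@:1]1(c2cccnc2)CCC[CH2:5]1>>C[S:4][OH:7].c1cncc([C:1]2=[CH:5]CCC2)c1` make and break, and what margin belongs on a further step of its class?

The step drawn here, read from left to right, is a sulfoxide syn elimination.

H5-O7 is the new bond on the product side, and H5-C5 and C1-S4 are gone. H5 passes from C5 to O7, and C5-C1 rises to a double bond. The reactant is built on a cyclopentane ring, in which C5 is a methylene carbon that carries H5 and is bonded directly to C1. C1 is the ring carbon with two substituents: the sulfur S4 and a pyridine ring, attached through a carbon one atom removed from the ring nitrogen. S4 carries a methyl group and O7, drawn with a sulfur-oxygen double bond, and the reactant has a drawn configuration at S4; the stereo mark on C1 comes only from the atom labels. One product is the small molecule `C[S:4][OH:7]`, in which S4 holds the methyl group and O7, now joined by a single bond, and O7 carries the former H5. The other product is `[CH:5]1=[C:1](c2cccnc2)CCC1`, a cyclopentene whose double bond joins C1 and C5, with the pyridine ring on C1. Neither product has a drawn configuration at these atoms.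

All energies are electronic energies in the gas phase; both levels are run on one set of geometries, from B3LYP-D3(BJ)/def2-SVP; reaction energies are differences between the separate, relaxed molecules of the two sides. At B3LYP/def2-SVP this step's reaction energy is -2.2 kcal/mol; at B3LYP-D3(BJ)/def2-SVP it is 9.5 kcal/mol; the shift is +11.7 kcal/mol; so the reaction energy changes sign with the level. For this class (87 counted steps), the shift has its median at +7.5 kcal/mol; +6.2 kcal/mol to +11.4 kcal/mol holds eight of ten; among those counted, this step lies over that span. Given a further step of the class, the reaction energy at B3LYP-D3(BJ)/def2-SVP is estimated as the one at B3LYP/def2-SVP plus 7.5 kcal/mol, give or take 3.9 kcal/mol, as far as that span reaches from the median; what the margin covers is the shift's spread among the counted steps, not the error of either level. This step by the rule: -2.2 kcal/mol plus 7.5 kcal/mol comes to 5.3 kcal/mol; at B3LYP-D3(BJ)/def2-SVP the calculation gives 9.5 kcal/mol; the difference, 4.2 kcal/mol, is outside the margin.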